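`N#CC[C:2](CC#N)=[O+:1][O-:3].C1COC(C[OH:6])O1`

Notes to self, reading straight off the drawing. C2 carries two methylene arms, each ending in a cyano group, and it is double-bonded to O1. O1 has the formal plus charge and links on to O3, which has the formal minus charge. In the other molecule, O6 carries H6 and a methylene group. That methylene sits on a five-membered ring with two ring oxygens.

The whole step as drawn: `N#CC[C:2](CC#N)=[O+:1][O-:3].C1COC(C[OH:6])O1>>N#CC[C:2](CC#N)([O:1][OH:3])[O:6]CC1OCCO1`

The step drawn here, read from left to right, is an addition of the O-H bond of a single water or alcohol molecule across a carbonyl oxide, computed in the gas phase.

Partner A is `N#CC[C:2](CC#N)=[O+:1][O-:3]`, which bears O1, C2 and O3, and partner B is `[OH:6]CC1OCCO1`, which bears O6 and H6.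

Bookkeeping from the drawing: C2-O6 forms, O3-H6 forms and O6-H6 breaks. C2-O1 drops to a single bond. On the right-hand side, C2 holds both O1 and O6, and O1 still links to O3, which now bears the former H6.

Open questions. Does H6 move across in one movement with the attack at C2, or does an intermediate lie between? Where between the two ends does the transition state lie? Which partner hands over electrons, and what does it cost to bend each one into shape? How high is the climb, and where does the step end?

The path runs in one stage, and along the path O3-H6 and O6-H6 change together. The optimised saddle point has lengths of 2.04 Å for C2-O6 and 1.43 Å for O3-H6 and 1.08 Å for O6-H6 at the transition state. For scale, the ends of the path have O6-H6 measuring 0.99 Å at the reactant end of the path, C2-O6 measuring 1.40 Å at the product end of the path and O3-H6 measuring 0.97 Å.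

A note on terms for the next part: the charges are IAO charges and the bond orders are of Wiberg's kind, in the IAO basis, at B3LYP-D3(BJ)/def2-SVP. The same structure carries a C2-O6 bond order of 0.32 at the transition state, an O3-H6 bond order of 0.29 and an O6-H6 bond order of 0.59. The old double bond of partner A shows a C2-O1 bond order of 1.38. Across the reacting bonds, the three forming and breaking bonds have made 26% of their change in bond order on average, and the transition state is early.

Now the electrons. Partner B has given up 0.07 e of charge at the transition state, and partner A has taken up 0.07 e of charge at the transition state. On the orbital side, the gap from the HOMO of partner A to the LUMO of partner B at B3LYP-D3(BJ)/def2-SVP, 8.9 eV, is larger than the gap from the HOMO of partner B to the LUMO of partner A at B3LYP-D3(BJ)/def2-SVP, 3.8 eV.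

Energies from here on: what follows is free energy (low modes after Grimme, 1 atm) at ωB97M-V/def2-TZVP on geometries from B3LYP-D3(BJ)/def2-SVP in the gas phase, with each barrier counted from the complex of the two partners, wherever nothing else is named. Bending each partner into shape has its price, and the electronic distortion energy of partner B at B3LYP-D3(BJ)/def2-SVP in the gas phase, 11.1 kcal/mol, is smaller than that of partner A, 18.2 kcal/mol. Against that stands an electronic interaction energy of -39.9 kcal/mol between the two distorted partners at the transition state at B3LYP-D3(BJ)/def2-SVP in the gas phase.

Now the climb itself. The step needs a barrier that comes to 7.6 kcal/mol in free energy (low modes after Grimme, 1 atm) above the complex of the two partners at ωB97M-V/def2-TZVP//B3LYP-D3(BJ)/def2-SVP in the gas phase. The path closes with a -35.6 kcal/mol reaction energy in free energy (low modes after Grimme, 1 atm) between the minima at the two ends of the path at ωB97M-V/def2-TZVP//B3LYP-D3(BJ)/def2-SVP in the gas phase.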